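`C[C:7]1=[C:1](O)C[C:6](=O)[C:2]1=O`

Bonds to start with. C6-C1 forms. C2-C6 breaks. That is the whole skeleton of the change, and I want to see it in the drawing before I ask for any energy.

The reactant is `C[C:7]1=[C:1](O)C[C:6](=O)[C:2]1=O`. I read a ring of five carbons. C7 carries the methyl group and is double-bonded to C1. C1 carries the hydroxyl group. A methylene group links C1 to C6. C6 is a carbonyl carbon, and so is its neighbour C2, which closes the ring back to C7.

Now I cut C2-C6. C2 stays attached to C7 alone and keeps its oxygen. Then I join C6 to C1. C1, the methylene carbon and C6 now make a ring of three carbons, with the carbonyl oxygen still on C6 and the hydroxyl group still on C1. The drawing of the product, `C[C:7](=[C:2]=O)[C@:1]1(O)C[C:6]1=O`, shows what happens to the other two bonds. C1-C7 drops to a single bond. C2-C7 rises to a double bond, so C2 ends up doubly bonded on both sides, to C7 and to its oxygen.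

Which atoms take part at the saddle point? C1, C7, C2 and C6. They form a ring of four atoms there.

So I have one step and one saddle point. The structures of the saddle point and of the minima on either side come from a single optimisation, and every further level is a single point on those structures. Before any energy, I fix the convention: the level is B3LYP-D3(BJ)/def2-SVP in the gas phase and the energies are given in electronic energy, unless something else is named; a barrier is counted from the minimum at the reactant end of the path.

How high is the climb? How much energy separates the two ends? And how much does the barrier move when only the level changes?

I begin with the level of the optimisation. For the climb I note a barrier in electronic energy above the minimum at the reactant end of the path at B3LYP-D3(BJ)/def2-SVP in the gas phase that comes to 82.0 kcal/mol. Between the two ends lies a reaction energy of 56.5 kcal/mol in electronic energy between the minima at the two ends of the path at B3LYP-D3(BJ)/def2-SVP in the gas phase.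

Next I take the same name with the dispersion term left off. The step has a barrier in electronic energy above the minimum at the reactant end of the path at B3LYP/def2-SVP//B3LYP-D3(BJ)/def2-SVP in the gas phase that comes to 81.6 kcal/mol. Against the starting level, going from B3LYP-D3(BJ)/def2-SVP to B3LYP/def2-SVP//B3LYP-D3(BJ)/def2-SVP, in electronic energy in the gas phase, moves the barrier, counted from the minimum at the reactant end of the path, by 0.5 kcal/mol, which counts as about the same.

Now the next name in the row. The single points yield a barrier in electronic energy above the minimum at the reactant end of the path at M06-2X/def2-TZVP//B3LYP-D3(BJ)/def2-SVP in the gas phase that comes to 82.8 kcal/mol. Here going from B3LYP-D3(BJ)/def2-SVP to M06-2X/def2-TZVP//B3LYP-D3(BJ)/def2-SVP, in electronic energy in the gas phase, moves the barrier, counted from the minimum at the reactant end of the path, by 0.8 kcal/mol, which counts as about the same. The two ends are separated by a reaction energy of 52.3 kcal/mol in electronic energy between the minima at the two ends of the path at M06-2X/def2-TZVP//B3LYP-D3(BJ)/def2-SVP in the gas phase.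

One name is left. I write down a barrier in electronic energy above the minimum at the reactant end of the path at ωB97M-V/def2-TZVP//B3LYP-D3(BJ)/def2-SVP in the gas phase that comes to 83.6 kcal/mol. The ends differ by a reaction energy of 54.3 kcal/mol in electronic energy between the minima at the two ends of the path at ωB97M-V/def2-TZVP//B3LYP-D3(BJ)/def2-SVP in the gas phase. As for the shift, going from B3LYP-D3(BJ)/def2-SVP to ωB97M-V/def2-TZVP//B3LYP-D3(BJ)/def2-SVP, in electronic energy in the gas phase, raises the barrier, counted from the minimum at the reactant end of the path, by 1.6 kcal/mol.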